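`C[c:5]1[n:7][cH:4][cH:6][n:11][n:9]1.C/[CH:2]=[CH:1]/C=O`

Which bonds have to be made and which broken between C5, C6, C2 and C1 in `C[c:5]1[n:7][cH:4][cH:6][n:11][n:9]1.C/[CH:2]=[CH:1]/C=O>>C[C@@:5]12[N:7]=[CH:4][C@@H:6]([N:11]=[N:9]1)[C@H:1](C=O)[C@H:2]2C`?

As drawn, from left to right, this step is a Diels-Alder reaction of an azine with an alkene.

What are the two molecules on the left? One is a six-membered ring of three nitrogens and three carbons. The other is an open chain of four carbons that ends in an aldehyde group, with its double bond at C2-C1.

What is new, and what is gone? C5-C2 forms and C6-C1 forms, two new bonds between the ring and the chain. No pair of bonded atoms is parted as drawn; the double bond between C2 and C1 is gone, as C2-C1 drops to a single bond.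

What sits at the reacting atoms? C5 carries a methyl group and no hydrogen, while C6 carries a hydrogen. C2 carries a methyl group and a hydrogen, and C1 carries the aldehyde group and a hydrogen; these two groups stand trans across the double bond as drawn.

What is the product? It is one molecule in which three bridges of two atoms each join C5 and C6: N7-C4, N9-N11 and C2-C1. N7-C4 and N9-N11 are drawn as double bonds, and C5-N7, C5-N9, N11-C6 and C4-C6 as single bonds. C5, C6, C1 and C2 are each drawn with a defined configuration.

All energies are electronic energies in the gas phase; each reaction energy is taken between the separate, relaxed molecules of the two sides; both levels are run on one set of geometries, from B3LYP-D3(BJ)/def2-SVP.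

The reaction energy of this step is -10.4 kcal/mol at M06-2X/def2-TZVP, -13.5 kcal/mol at ωB97M-V/def2-TZVP: the reaction energy shifts by -3.1 kcal/mol.

Among the 586 steps counted for this class, the shift has its median at -3.1 kcal/mol; -3.7 kcal/mol to -2.6 kcal/mol holds eight of ten; this step is among those counted and lies inside that span.

Given a further step of the class, take 3.1 kcal/mol off the value at M06-2X/def2-TZVP, and the result estimates its reaction energy at ωB97M-V/def2-TZVP, allowing 0.6 kcal/mol, as far as that span reaches from the median; what the margin covers is the shift's spread among the counted steps, not the error of either level.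

On this step -10.4 kcal/mol less 3.1 kcal/mol gives -13.5 kcal/mol, which is the value computed at ωB97M-V/def2-TZVP to the tenth.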